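Student: Which bonds have to be made and which have to be broken in `[N-:1]=[N+:7]=[O:8].c1ccc([C:6]#[CH:3])nc1>>c1ccc(-[c:6]2[n:1][n:7][o:8][cH:3]2)nc1`?

Tutor: Two bonds have to be made, O8-C3 and N1-C6, and they tie the two ends of one molecule to the two carbons of a triple bond in the other. As drawn, from left to right, this step is a 1,3-dipolar cycloaddition of nitrous oxide to an alkyne.

Take the left side molecule by molecule. Nitrous oxide is a chain of three atoms, N1, N7 and O8, drawn with two double bonds, a formal negative charge on N1 and a formal positive charge on N7. Its partner is a pyridine ring with an alkyne on the carbon next to the ring nitrogen: C6 is the alkyne carbon attached to that ring, and C3 is the alkyne carbon that carries a hydrogen.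

The right side holds one neutral molecule, in which a new ring of five atoms runs C6, N1, N7, O8, C3 and back to C6. Drawn this way, no atom leaves its partner. O8-N7 drops to a single bond, and C3 and C6, triple-bonded on the left, are ring neighbours on the right. C3 carries its hydrogen beside O8, and C6 carries the pyridine ring beside N1.

Each reaction energy is taken between the separate, relaxed molecules of the two sides; the geometries come from B3LYP-D3(BJ)/def2-SVP and stay the same at both levels; the comparison is of electronic energies in the gas phase. This step's reaction energy reads -45.2 kcal/mol at B3LYP/def2-SVP and -49.2 kcal/mol at B3LYP-D3(BJ)/def2-SVP; the shift is -4.0 kcal/mol. Within the class, over 119 counted steps, the median shift is -4.3 kcal/mol and eight of ten fall between -6.0 kcal/mol and -3.9 kcal/mol; this step is among those counted and lies inside that span. On a further step of the class, the reaction energy at B3LYP-D3(BJ)/def2-SVP is estimated as the one at B3LYP/def2-SVP less 4.3 kcal/mol, with a margin of 1.7 kcal/mol (how far that span reaches from its median); it is the shift's spread that the margin measures: how near either level comes to the true value is another matter. On this step: -45.2 kcal/mol less 4.3 kcal/mol gives -49.5 kcal/mol; at B3LYP-D3(BJ)/def2-SVP the calculation gives -49.2 kcal/mol, 0.3 kcal/mol away, inside the margin; without the median shift the two values lie 4.0 kcal/mol apart.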